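What sits on the reacting atoms as drawn? The reaction is `CCOC(=O)CC[C@H:8]([CH3:7])[O:1][C:4](SC)=[S:6]>>CCOC(=O)CC[CH:8]=[CH2:7].CS[C:4](=[O:1])[SH:6]`. As drawn, from left to right, this step is a Chugaev elimination.

What is the reactant? `CCOC(=O)CC[C@H:8]([CH3:7])[O:1][C:4](=[S:6])SC` is a methyl xanthate. C8 carries one hydrogen, O1, C7 and a chain of two methylene groups that ends in the ethyl ester. C7 is a methyl group, and H7 is one of its three hydrogens. O1 links C8 to C4, the thiocarbonyl carbon, which holds S6 as its doubly bonded sulfur and also bears a methylthio group.

What stands on the product side? There are two separate molecules. `[CH2:7]=[CH:8]CCC(=O)OCC` is an ethyl ester with a terminal alkene, in which C7 is the methylene end and C8 the inner alkene carbon. `CS[C:4](=[O:1])[SH:6]` has C4 bonded to O1, S6 and the methylthio group, and S6 now carries the former H7.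

Which bonds are new and which are gone? H7 passes from C7 to S6: the H7-S6 bond forms and the H7-C7 bond breaks. C8-O1 breaks as well. C7-C8 rises to a double bond, O1-C4 rises to a double bond, and C4-S6 drops to a single bond. C8, a stereocentre in the reactant, is an alkene carbon in the product.

Each reaction energy is taken between the separate, relaxed molecules of the two sides; electronic energies in the gas phase are used throughout; the geometries come from B3LYP-D3(BJ)/def2-SVP and stay the same at both levels.

For this step the calculation gives a reaction energy of 21.9 kcal/mol at B3LYP-D3(BJ)/def2-SVP and of 14.5 kcal/mol at B3LYP-D3(BJ)/def2-TZVP; that is a shift of -7.4 kcal/mol.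

Among the 224 steps counted for this class, the median shift is -6.0 kcal/mol and eight of ten fall between -7.4 kcal/mol and -5.0 kcal/mol; this step, one of those counted, lies at the lower end of that span.

For a further step in this class, the reaction energy at B3LYP-D3(BJ)/def2-TZVP is estimated as the one at B3LYP-D3(BJ)/def2-SVP less 6.0 kcal/mol, with a margin of 1.4 kcal/mol, that span's farthest reach from its median; such a margin covers the move from one level to the other and says nothing of the error left at the second.

This step by the rule: 21.9 kcal/mol less 6.0 kcal/mol comes to 15.9 kcal/mol; the value computed at B3LYP-D3(BJ)/def2-TZVP is 14.5 kcal/mol; the difference, 1.4 kcal/mol, is inside the margin; the rule aside, 7.4 kcal/mol separates the value at B3LYP-D3(BJ)/def2-SVP from the value at B3LYP-D3(BJ)/def2-TZVP.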